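The groups can be read off the reaction as drawn: `COC(=O)[N-:9]/[N+:4](C)=[N:5]/C.CO[C:2]#[C:1]C>>COC(=O)[N:9]1[N:4](C)[N:5](C)[C:2](OC)=[C:1]1C`. On the left, N9 carries a formal negative charge and the ester group, N4 carries a formal positive charge and a methyl group, and N5 carries a methyl group. In the alkyne, C2 bears the methoxy group and C1 bears a methyl group.

Which bonds must change? N5-C2 forms and N9-C1 forms, so a ring of five atoms closes. N5-N4 drops to a single bond. The carbon-carbon triple bond of the alkyne ends as the double bond of the ring. As drawn, from left to right, this step is a 1,3-dipolar cycloaddition of an azimine to an alkyne.

How high a barrier might this pair have? The forecaster reasoned that the ester group on N9 should lower the empty orbital of the dipole. It reasoned that the methoxy group should raise the filled orbital of the alkyne. The forecaster thought azimines intrinsically reactive dipoles. The forecaster judged that N9 bonding to C1 was the less polar-matched sense. That sense should make the transition state more costly.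

How much energy should the closed ring release? The forecaster reasoned that exchanging two pi bonds for two nitrogen-carbon sigma bonds should release energy. It also expected the dipole to shed its charge separation. The forecaster argued that two weak nitrogen-nitrogen single bonds in the ring should shrink the gain.

Now for the climb itself. Unless something else is named, an energy here is an electronic energy at ωB97M-V/def2-TZVP on geometries from B3LYP-D3(BJ)/def2-SVP in the gas phase, and a barrier is counted from the separated molecules. The calculation gives a 12.7 kcal/mol barrier in electronic energy above the separated molecules at ωB97M-V/def2-TZVP//B3LYP-D3(BJ)/def2-SVP in the gas phase. The blind forecast of 17.0 kcal/mol for the barrier in electronic energy above the separated molecules at ωB97M-V/def2-TZVP//B3LYP-D3(BJ)/def2-SVP in the gas phase lies 4.3 kcal/mol over the calculated value.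

Which number belongs to which kind of energy? With zero-point energy included, the step has a 13.8 kcal/mol barrier in electronic energy with zero-point energy above the separated molecules at ωB97M-V/def2-TZVP//B3LYP-D3(BJ)/def2-SVP in the gas phase. Enthalpy brings a 13.1 kcal/mol barrier in enthalpy above the separated molecules at ωB97M-V/def2-TZVP//B3LYP-D3(BJ)/def2-SVP in the gas phase.

The next quantity is the one that enters a rate constant: the gap between the saddle point and the starting molecules once thermal motion and entropy are counted at a given temperature and standard state. The harmonic treatment gives a 28.1 kcal/mol barrier in free energy (harmonic, 1 atm) above the separated molecules at ωB97M-V/def2-TZVP//B3LYP-D3(BJ)/def2-SVP in the gas phase. Treating the low modes after Grimme brings a 28.0 kcal/mol barrier in free energy (low modes after Grimme, 1 atm) above the separated molecules at ωB97M-V/def2-TZVP//B3LYP-D3(BJ)/def2-SVP in the gas phase.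

The standard state remains to be changed. At the other standard state, the harmonic treatment has a 26.2 kcal/mol barrier in free energy (harmonic, 1 M) above the separated molecules at ωB97M-V/def2-TZVP//B3LYP-D3(BJ)/def2-SVP in the gas phase. The Grimme treatment has a 26.2 kcal/mol barrier in free energy (low modes after Grimme, 1 M) above the separated molecules at ωB97M-V/def2-TZVP//B3LYP-D3(BJ)/def2-SVP in the gas phase.

Where does the step lead? The path ends with a -54.8 kcal/mol reaction energy in electronic energy between the minima at the two ends of the path at ωB97M-V/def2-TZVP//B3LYP-D3(BJ)/def2-SVP in the gas phase. The geometry method has a -52.4 kcal/mol reaction energy in electronic energy between the minima at the two ends of the path at B3LYP-D3(BJ)/def2-SVP in the gas phase. The step also carries a -70.7 kcal/mol reaction energy in electronic energy between the separate, relaxed molecules of the two sides at ωB97M-V/def2-TZVP//B3LYP-D3(BJ)/def2-SVP in the gas phase. The blind forecast of -42.0 kcal/mol for the reaction energy in electronic energy between the separate, relaxed molecules of the two sides at ωB97M-V/def2-TZVP//B3LYP-D3(BJ)/def2-SVP in the gas phase lies 28.7 kcal/mol over the calculated value.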